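`O=[C:5]1[O:6][CH2:9][CH:7]=[CH:1][C@H:3]1C(F)F>>O=[C:5]=[O:6].FC(F)/[CH:3]=[CH:1]\[CH:7]=[CH2:9]`

`O=[C:5]1[O:6][CH2:9][CH:7]=[CH:1][C@@H:3]1C1CC1>>O=[C:5]=[O:6].C1CC1/[CH:3]=[CH:1]\[CH:7]=[CH2:9]`

The two reactions shown share their class: either one, taken from left to right as drawn, is a retro-hetero-Diels-Alder loss of carbon dioxide from a 3,6-dihydro-2-pyranone to a diene.

Both reactions start from the same six-membered ring, which runs C5, O6, C9, C7, C1, C3 and closes through the bond between C3 and C5. C5 carries a carbonyl oxygen outside the ring, O6 is the ring oxygen, C9 is a methylene carbon, and C7 and C1 share the one carbon-carbon double bond of the ring. The right-hand side of each reaction has two separate molecules: carbon dioxide, built from C5, O6 and the carbonyl oxygen, and an open-chain diene running C3, C1, C7, C9. Two bonds break, C3-C5 and C9-O6, and the ring opens with them. C3-C1, C7-C9 and O6-C5 are single on the left-hand side and double on the right-hand side, while C1-C7 drops to a single bond. The one group that is changed is the substituent on C3: difluoromethyl in the difluoromethyl member, cyclopropyl in the cyclopropyl member. On the left-hand side it stands on C3, a ring carbon bonded to both C5 and C1, and so directly on an atom whose bonds change. On the right-hand side it stands on that same C3, now one end of the diene, with C9 as the methylene end at the other.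

The four numbers rest on the structures optimised at B3LYP-D3(BJ)/def2-SVP; gas phase and electronic energy are common to the four reaction energies; for both members the reaction energy is taken between the separate, relaxed molecules of the two sides, right-hand side less left-hand side; lower means further towards the negative; at 1.0 kcal/mol or less apart, two reaction energies are too close to call.

The reaction energies at B3LYP-D3(BJ)/def2-SVP are 3.4 kcal/mol (the difluoromethyl member) and -1.3 kcal/mol (the cyclopropyl member): the cyclopropyl member is lower in reaction energy by 4.7 kcal/mol.

At ωB97M-V/def2-TZVP the difluoromethyl member shows a reaction energy of 2.2 kcal/mol, the cyclopropyl member one of -0.7 kcal/mol: the cyclopropyl member is lower in reaction energy by 2.9 kcal/mol.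

The difference, the cyclopropyl member's reaction energy less the difluoromethyl member's, is what a formal exchange would cost or give: the cyclopropyl member's reaction forwards together with the difluoromethyl member's backwards.

The difluoromethyl member's reaction energy shifts by -1.2 kcal/mol between B3LYP-D3(BJ)/def2-SVP and ωB97M-V/def2-TZVP; the cyclopropyl member's shifts by +0.6 kcal/mol; the difference between the two changes by 1.8 kcal/mol, from -4.7 kcal/mol to -2.9 kcal/mol.

For this class the count runs over 387 pairs, which draw on 306 reactions: 0.4 kcal/mol is the median size of a difference's change, 1.3 kcal/mol that of a reaction energy's shift; in eight pairs out of ten the change is 1.2 kcal/mol or less; for the 285 pairs that can be ranked at B3LYP-D3(BJ)/def2-SVP, the ranking at ωB97M-V/def2-TZVP is the same in 254, reversed in none and too close to call in 31; this pair was itself counted.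

If a further pair from the class is to be judged, no correction is applied: the difference at B3LYP-D3(BJ)/def2-SVP is taken over at ωB97M-V/def2-TZVP, and eight times out of ten that misses by 1.2 kcal/mol or less; the lower member stays the lower in 254 of 285 pairs that can be ranked; one reaction energy alone shifts by 1.3 kcal/mol in the median, at least double the 0.4 kcal/mol of a difference; whether either level is right in itself, these counts do not say.

Carried over unchanged, this pair's difference would be off by 1.8 kcal/mol, outside the 1.2 kcal/mol allowed; at B3LYP-D3(BJ)/def2-SVP as at ωB97M-V/def2-TZVP, the lower reaction energy belongs to the cyclopropyl member.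

How often such an estimate holds was counted on some computed cases of the class; for further cases it may hold less often.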